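`CCC(=O)[C@H:8]([CH:9]=[CH2:2])[N+:7](C)(C)[O-:5]`

A: Start at C8 in the drawing. It carries a ketone carbonyl with an ethyl group, the vinyl unit C9 and C2, and the nitrogen N7. N7 bears two methyl groups and the oxygen O5, with a formal plus charge on N7 and a formal minus charge on O5. The reaction as drawn is `CCC(=O)[C@H:8]([CH:9]=[CH2:2])[N+:7](C)(C)[O-:5]>>CCC(=O)/[CH:8]=[CH:9]\[CH2:2][O:5][N:7](C)C`.

B: Which bonds change?

A: C2-O5 forms and C8-N7 breaks, while C9-C8 rises to a double bond and C2-C9 drops to a single bond. As drawn, from left to right, this step is a [2,3]-Meisenheimer rearrangement of an allylic amine oxide.

B: What would one expect from the structures alone?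

A: The forecaster reasoned that O5 would be an excellent internal nucleophile. It thought the charged nitrogen would make C8-N7 a good leaving bond. The ketone on C8 should stabilise negative character developing at that carbon. Those effects should help the step considerably.

B: And the overall energy?

A: The forecaster argued that a charge-separated ammonium oxide would become a neutral hydroxylamine ether with a new carbon-oxygen bond. The alkene should also move into conjugation with the ketone. It thought the weak nitrogen-oxygen bond and the cis alkene would offset some of that gain.

B: How high is the climb, then?

A: What follows is electronic energy at ωB97M-V/def2-TZVP on geometries from B3LYP-D3(BJ)/def2-SVP in the gas phase, with each barrier counted from the reactant at its lowest located minimum, wherever nothing else is named. The calculation gives an 18.5 kcal/mol barrier in electronic energy above the reactant at its lowest located minimum at ωB97M-V/def2-TZVP//B3LYP-D3(BJ)/def2-SVP in the gas phase. The blind forecast of 20.0 kcal/mol for the barrier in electronic energy above the reactant at its lowest located minimum at ωB97M-V/def2-TZVP//B3LYP-D3(BJ)/def2-SVP in the gas phase was 1.5 kcal/mol too high, which counts as a hit.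

B: Which saddle point is that?

A: The s-cis one: the non-reacting carbonyl group on C8 has its oxygen on the same side of its bond to C8 as the forming double bond C9-C8.

B: From where else can the count start?

A: The saddle point also carries a 7.3 kcal/mol barrier in electronic energy above the minimum at the reactant end of the path at ωB97M-V/def2-TZVP//B3LYP-D3(BJ)/def2-SVP in the gas phase.

B: What about other levels on the same structures?

A: Keeping the structures of the saddle point and of the minima on both sides as B3LYP-D3(BJ)/def2-SVP gave them, the barrier in electronic energy above the reactant at its lowest located minimum in the gas phase is 10.8 kcal/mol at B3LYP-D3(BJ)/def2-SVP, 11.6 kcal/mol at B3LYP-D3(BJ)/6-31G(d), 18.8 kcal/mol at M06-2X/def2-TZVP, 16.7 kcal/mol at ωB97X-D/6-311+G(d,p) and 18.5 kcal/mol at ωB97M-V/def2-TZVP.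

B: How far does each one move it from the starting level?

A: Set against B3LYP-D3(BJ)/def2-SVP, B3LYP-D3(BJ)/6-31G(d)//B3LYP-D3(BJ)/def2-SVP moves the barrier, counted from the reactant at its lowest located minimum, by 0.8 kcal/mol: the two values count as about the same; both barriers are in electronic energy in the gas phase. Next, set against B3LYP-D3(BJ)/def2-SVP, M06-2X/def2-TZVP//B3LYP-D3(BJ)/def2-SVP raises the barrier, counted from the reactant at its lowest located minimum, by 8.0 kcal/mol; both barriers are in electronic energy in the gas phase. Then, set against B3LYP-D3(BJ)/def2-SVP, ωB97X-D/6-311+G(d,p)//B3LYP-D3(BJ)/def2-SVP raises the barrier, counted from the reactant at its lowest located minimum, by 5.9 kcal/mol; both barriers are in electronic energy in the gas phase.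

B: And a surrounding medium?

A: At B3LYP-D3(BJ)/def2-SVP, in electronic energy, a conductor-like polarizable continuum model of toluene in place of the gas phase moves the barrier, counted from the reactant at its lowest located minimum, by 0.1 kcal/mol: the two values count as about the same, and at B3LYP-D3(BJ)/def2-SVP, in electronic energy, the SMD (solvation model based on density) continuum model of toluene in place of the gas phase moves the barrier, counted from the reactant at its lowest located minimum, by 0.1 kcal/mol: the two values count as about the same.

B: The second solvent?

A: At B3LYP-D3(BJ)/def2-SVP, in electronic energy, a conductor-like polarizable continuum model of acetonitrile in place of the gas phase moves the barrier, counted from the reactant at its lowest located minimum, by 0.3 kcal/mol: the two values count as about the same, and at B3LYP-D3(BJ)/def2-SVP, in electronic energy, the SMD (solvation model based on density) continuum model of acetonitrile in place of the gas phase moves the barrier, counted from the reactant at its lowest located minimum, by 0.7 kcal/mol: the two values count as about the same.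

B: Where does the step lead?

A: The step shows a -23.0 kcal/mol reaction energy in electronic energy between the minima at the two ends of the path at ωB97M-V/def2-TZVP//B3LYP-D3(BJ)/def2-SVP in the gas phase. It also shows a -25.7 kcal/mol reaction energy in electronic energy between the minima at the two ends of the path at B3LYP-D3(BJ)/def2-SVP in the gas phase. The calculation further has a -13.5 kcal/mol reaction energy in electronic energy between the reactant and the product, each at its lowest located minimum at ωB97M-V/def2-TZVP//B3LYP-D3(BJ)/def2-SVP in the gas phase. The blind forecast of -31.0 kcal/mol for the reaction energy in electronic energy between the reactant and the product, each at its lowest located minimum at ωB97M-V/def2-TZVP//B3LYP-D3(BJ)/def2-SVP in the gas phase was 17.5 kcal/mol too low.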